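Notes on the drawing, reacting atoms and their neighbours in `Fc1cccc(/[CH:3]=[CH:8]/[CH2:4][O:6][CH:1]=[CH2:5])c1>>Fc1cccc([C@H:3]([CH2:5][CH:1]=[O:6])[CH:8]=[CH2:4])c1`: C3 carries a phenyl ring with fluorine meta to the point of attachment, and one hydrogen; C8 carries one hydrogen; C4 is a methylene bonded to the ether oxygen O6; and O6 also holds a vinyl group of C1 and C5, with C5 as its methylene end. As drawn, from left to right, this step is a Claisen-type [3,3]-sigmatropic rearrangement of an allyl vinyl or allyl aryl ether, sulfide or amine. The left-hand molecule is an ether, with O6 linking the vinyl group to an aryl-bearing allyl chain of C3, C8 and C4, and the double bond between C3 and C8 is drawn trans. The right-hand molecule is an open-chain aldehyde. New on the product side is C5-C3, joining the methylene end of the vinyl group to the aryl-bearing carbon. Gone is O6-C4, the link from oxygen to the allyl methylene. C1-O6 rises to a double bond, the carbonyl of the aldehyde, and C5-C1 drops to a single bond. At the other end, C4-C8 rises to a double bond and C8-C3 drops to a single bond. C3 now bears four different groups, the aryl ring, a hydrogen, the chain through C5 and a vinyl group of C8 and C4, and is drawn as one configuration. Both levels are run on one set of geometries, from B3LYP-D3(BJ)/def2-SVP; all energies are electronic energies in the gas phase; reaction energies are differences between the reactant and the product, each at its lowest located minimum. From M06-2X/def2-TZVP to ωB97M-V/def2-TZVP this step's reaction energy goes from -10.9 kcal/mol to -14.2 kcal/mol; that is a shift of -3.3 kcal/mol. Over 2,197 counted steps of this class, shifts run from -3.4 kcal/mol to -1.4 kcal/mol in eight cases of ten, with a median of -2.6 kcal/mol; this step, one of those counted, lies inside that span. For a further step of this class, take 2.6 kcal/mol off the value at M06-2X/def2-TZVP, and the result estimates its reaction energy at ωB97M-V/def2-TZVP, usually to within 1.2 kcal/mol (how far the span above reaches from its median); the margin is on the shift between the two levels alone, not on how accurate either level is. On this step: -10.9 kcal/mol less 2.6 kcal/mol gives -13.5 kcal/mol; the calculation at ωB97M-V/def2-TZVP has -14.2 kcal/mol, a gap of 0.7 kcal/mol, inside the margin.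

How often such an estimate holds was counted on some computed cases of the class; for further cases it may hold less often.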